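Student: How much does the barrier of this step depend on the kind of calculation, and what do I allow for on a next step of its kind?

Tutor: Let us take it slowly, and begin with the groups that the structures show on and beside the reacting atoms. The reaction as drawn is `CCO[C:5]1=[C:3](Cl)[CH2:1][N:4]=[N:7][CH2:2]1>>CCO[C:5]([C:3](Cl)=[CH2:1])=[CH2:2].[N:4]#[N:7]`.

As drawn, from left to right, this step is a retro-Diels-Alder loss of dinitrogen from a 3,6-dihydropyridazine to a diene.

The reactant, `CCO[C:5]1=[C:3](Cl)[CH2:1][N:4]=[N:7][CH2:2]1`, is a six-membered ring of four carbons and two nitrogens. An ethoxy group stands on C5 through its oxygen, and a chlorine stands on C3. The ring's carbon-carbon double bond joins C5 and C3. Each of these two atoms carries a substituent and no hydrogen. C1 and C2 are methylene groups, each with two hydrogens. C1 lies between C3 and N4, and C2 lies between C5 and N7. The chlorine-bearing carbon is therefore the neighbour of C1, and the ethoxy-bearing carbon is the neighbour of C2. N4 and N7 are joined by a double bond, and each nitrogen is bonded to one ring carbon and to the other nitrogen.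

Now the changes. Two bonds break, C1-N4 and C2-N7, and the ring opens at both. N4 and N7 leave as dinitrogen, `N#N`, joined by a triple bond. C1-C3 rises to a double bond, C5-C2 rises to a double bond, and C3-C5 drops to a single bond. The other product, `[CH2:1]=[C:3](Cl)[C:5](=[CH2:2])OCC`, is an open-chain diene whose two methylene ends are C1 and C2, with the chlorine still on C3 and the ethoxy group still on C5. Nothing joins two atoms that were apart in the reactant.

On geometries from B3LYP-D3(BJ)/def2-SVP throughout: electronic energies in the gas phase, with barriers from the reactant at its lowest located minimum.

+0.7 kcal/mol: by so much this step's barrier moves from M06-2X/def2-TZVP, 13.1 kcal/mol, to ωB97M-V/def2-TZVP, 13.8 kcal/mol.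

Its class, 326 steps computed alike, has a median of +1.1 kcal/mol for that change, with eight of ten from +0.9 kcal/mol to +1.5 kcal/mol: this step lies under the lower end of that span.

What to allow for on a next step of this class computed alike: 0.4 kcal/mol around the barrier at M06-2X/def2-TZVP with the class's median added, as in eight of ten or more of these steps.

For this step the sum is 14.2 kcal/mol and the barrier at ωB97M-V/def2-TZVP 13.8 kcal/mol: 0.4 kcal/mol apart, within the allowance.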